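Which bonds have to be made, and which have to be broken, in `C=C[C:6]#[N+:1][O-:7].COC[C:5]#[N:9]>>C=C[c:6]1[n:1][o:7][c:5](COC)[n:9]1`? As drawn, from left to right, this step is a 1,3-dipolar cycloaddition of a nitrile oxide to a nitrile. Look at the left side and you find two molecules. In `C=C[C:6]#[N+:1][O-:7]` you have a chain of three labelled atoms: C6 is joined to N1 by a triple bond, N1 is joined to O7 by a single bond, and the drawing puts a formal positive charge on N1 and a formal negative charge on O7. C6 also carries a vinyl group. In `COC[C:5]#[N:9]` you have a cyano group, with C5 triple-bonded to N9, and C5 also carries a methoxymethyl group.

Now, what must you make? Two bonds: C6-N9 joins the carbon bearing the vinyl group to the cyano nitrogen, and O7-C5 joins the oxygen to the cyano carbon. What must you break? As drawn, no link between two atoms is lost outright. C6-N1 and N9-C5 are triple bonds on the left; each drops in order and remains a bond between the same two atoms. Where do the reacting atoms stand at the saddle point? C6, N1, O7, C5 and N9 form a ring of five atoms there.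

And on the right? You have `C=Cc1noc(COC)n1`. What is new in it is a five-membered ring of two carbons, two nitrogens and one oxygen, with no formal charges; one ring carbon bears the vinyl group and the other the methoxymethyl group.

Gas phase, electronic energies, barriers from the separated molecules; the geometries come from B3LYP-D3(BJ)/def2-SVP. The barrier of this step: 12.0 kcal/mol at B3LYP/def2-SVP; 7.3 kcal/mol at B3LYP-D3(BJ)/def2-SVP; the move, -4.7 kcal/mol. That move has a median of -4.9 kcal/mol in its class (63 steps computed alike) and runs from -5.7 kcal/mol to -4.2 kcal/mol in eight of ten: this step lies inside that span. In eight of ten or more of these steps the class's median, added to the barrier at B3LYP/def2-SVP, gave the barrier at B3LYP-D3(BJ)/def2-SVP to within 0.8 kcal/mol: on a next step of the class computed alike allow for that much. For this step too the sum came within the allowance: 7.1 kcal/mol, 0.2 kcal/mol from its barrier at B3LYP-D3(BJ)/def2-SVP; without the median added the miss is 4.7 kcal/mol; this step is one of the 63 steps counted.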